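Take the reaction `CO/[CH:10]=[CH:8]/[CH:3]=[CH:11]\[CH:9]=[CH:4]/[CH2:5]C>>CO[CH2:10]\[CH:8]=[CH:3]/[CH:11]=[CH:9]\[CH:4]=[CH:5]/C` and name the bonds to be made and broken: H5-C10 has to form and H5-C5 has to break. As drawn, from left to right, this step is a [1,7]-sigmatropic hydrogen shift.

What does the reactant look like? Count along the chain from the oxygen: C10, C8, C3, C11, C9, C4, C5, and then a terminal methyl group. The chain carries three double bonds as drawn, C8-C10, C11-C3 and C4-C9, and they alternate with the single bonds C3-C8 and C9-C11, so you are looking at a conjugated triene. C8-C10 is drawn trans, and C11-C3 and C4-C9 are drawn cis.

What sits at the two carbons that exchange the hydrogen? C10 stands at one end of the triene and bears a methoxy group, one hydrogen and its double bond to C8. C5 stands just beyond the other end. It is a methylene carbon that bears H5, a second hydrogen and the methyl group, and it is joined to C4 by a single bond.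

And what happens to the carbon chain between them? All six carbon-carbon bonds from C10 to C5 change. C5-C4 rises to a double bond, C9-C11 rises to a double bond, and C3-C8 rises to a double bond. C4-C9, C11-C3 and C8-C10 each drop to a single bond. Nothing joins the molecule and nothing leaves it, so reactant and product are isomers.

What is new in the product? Its three double bonds are C3-C8, C9-C11 and C5-C4, all drawn cis. C10 is now a methylene carbon bearing the former H5, its own hydrogen, the methoxy group and C8, and C5 bears one hydrogen, the methyl group and its double bond to C4.

Counted from the reactant at its lowest located minimum; in this class one molecule passes through the saddle point; all at B3LYP-D3(BJ)/def2-SVP, geometries and harmonic frequencies too, as an ideal gas at 298.15 K and 1 atm. Added here are the changes in zero-point energy and thermal enthalpy and the entropy term, which is minus the temperature times the change in entropy. 26.9 kcal/mol in electronic energy, 26.0 kcal/mol in free energy: a correction of -0.9 kcal/mol. In the 333 reactions counted for this class the median correction is -0.6 kcal/mol, four in five from -1.4 kcal/mol to 0.0 kcal/mol; here it lies inside that range. A margin of 0.8 kcal/mol around the electronic barrier less 0.6 kcal/mol took in at least four in five of these reactions: keep it for a further reaction. Here: 26.3 kcal/mol with the median correction, 26.0 kcal/mol by the calculation: 0.3 kcal/mol apart, inside the margin.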